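The question is which bonds change, what they look like at the transition state and how high the barrier is in the reaction `O(C)c1c(c(OC)cc(/[CH:8]=[CH:7]/C(OCCCc2ccccc2)=O)c1)O.[cH:3]1[cH:6][cH:5]o[cH:4]1>>COc1c(c(cc(c1)[C@@H:8]1[C@H:7]([C@@H:4]2[CH:3]=[CH:6][C@H:5]1O2)C(OCCCc1ccccc1)=O)OC)O`.

C8 carries the aryl ring with its hydroxy group and two methoxy groups, and C7 carries the ester group. In the furan, C5 and C4 are the two carbons bonded to the ring oxygen, and C6 and C3 lie between them. Two bonds form, C8-C5 and C7-C4. In the product C8-C7, C3-C4 and C5-C6 have dropped to single bonds, C6-C3 has risen to a double bond, and the ring oxygen bridges C4 and C5.

As drawn, the step is a Diels-Alder reaction.

The forecaster expected furan to be a poor diene, since reacting would cost it the stabilisation of its ring. It reasoned that the ester group should lower the acceptor orbital of the double bond. The forecaster thought that the hydroxy and methoxy groups would push density back and offset much of that activation. It expected a further cost from conjugation with the ring and the ester, which should be lost as C7 and C8 pyramidalise.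

The forecaster expected the two forming bonds to be similar in length. It reasoned that charge should flow from the furan to the double bond. The ester group would accept that charge best if the remote carbon C8 bonded ahead of C7. The aryl group on C8 should oppose this imbalance and reduce the electrophilicity of C8. The forecaster concluded that C8-C5 would be slightly shorter than C7-C4. Behind both energies and geometries stands OrbMol v2, which is a neural network potential. The potential stands in for ωB97M-V with def2-TZVPD. Energies and geometries both include a correction from a small network taught on similar steps at the potential's target DFT level.

The optimised transition state has lengths of 2.06 Å for C8-C5 and 2.15 Å for C7-C4 in the transition structure. The guess of 2.14 Å for C8-C5 came out 0.08 Å too long. The guess of 2.25 Å for C7-C4 ended up 0.10 Å too long.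

GFN2-xTB provided both the charges and the Wiberg bond orders. The forming bonds carry C8-C5 with a bond order of 0.40 in the transition structure and C7-C4 with a bond order of 0.35. Between the two carbons of the substrate's double bond the structure has C8-C7 with a bond order of 1.38. The furan ring shows C5-C6 with a bond order of 1.28, C6-C3 with a bond order of 1.56 and C3-C4 with a bond order of 1.30. Beside these stand the new bonds, with C8-C5 at 1.56 Å at the end of the path and C7-C4 at 1.57 Å at the path's end.

What remains is the height of the step.

Barriers are counted from the two partners' complex, in gas-phase electronic energy.

This step carries a barrier of 24.9 kcal/mol. The blind guess of 29.0 kcal/mol for the barrier was 4.1 kcal/mol too high. The product side comes with a -6.1 kcal/mol reaction energy, from the first minimum to the last. The start is one located arrangement of the partners, in one conformer, which need not be the lowest. The carbonyl group on the alkene lies away from the diene (exo), and the other approach is not told here.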